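Which bonds change in the step `CCC[C:7]1(CCC)[N:9]=[N:2][CH2:5][S:1]1>>CCC[C-:7](CCC)[S+:1]=[CH2:5].[N:9]#[N:2]`, and what does each reacting atom bear at its end? C7 is a ring carbon that bears two propyl groups and no hydrogen, and its ring neighbours are N9 and S1. C5 is a ring methylene carbon between N2 and S1. S1 is a ring sulfur with no substituent, and N9 and N2 are joined by the ring's one double bond. The ring counts five atoms, and the reactant carries no formal charge. The step drawn here, read from left to right, is a loss of dinitrogen from a 2,5-dihydro-1,3,4-thiadiazole to a reactive thiocarbonyl ylide, which goes on to a thiirane in the Barton-Kellogg olefination. Two ring bonds break, C5-N2 and N9-C7, and one molecule becomes two. N2-N9 rises to a triple bond in the dinitrogen that results. C5-S1 rises to a double bond in the other product, an open chain of C5, S1 and C7. In that chain C5 is a methylene end, S1 bears a formal positive charge, and C7 bears a formal negative charge. Neither product contains a ring, and the two formal charges stand on neighbouring atoms of a species that is neutral overall. B3LYP-D3(BJ)/def2-SVP for energies, geometries and harmonic frequencies alike, an ideal gas at 298.15 K and 1 atm; in this class one molecule passes through the saddle point, and barriers count from the reactant at its lowest located minimum. A free energy of activation holds more than the electronic barrier: the changes in zero-point energy and thermal enthalpy, and the entropy change times minus the temperature. This step's barrier goes from 30.7 kcal/mol in electronic energy to 28.2 kcal/mol in free energy: by -2.5 kcal/mol. Taken alone the entropy term amounts to -0.1 kcal/mol; with one molecule, translation is kept and rotation nearly so, and what changes is vibration. Four in five corrections among 36 counted steps of this class fall between -3.5 kcal/mol and -1.8 kcal/mol; the median is -2.4 kcal/mol; the step told here lies inside that range. The class's lesson for a further step: electronic barrier less 2.4 kcal/mol for the barrier in free energy; a margin of 1.1 kcal/mol covered at least four in five counted steps. For this step the median correction gives 28.3 kcal/mol, the computed barrier 28.2 kcal/mol: a gap of 0.1 kcal/mol, inside the margin.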